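The groups on and next to the reacting atoms can be read straight off the reaction as drawn: `COC(=O)[C:8]1=[C:10](C(F)F)[O:3][C:9](=[O:2])[C:5]1=[O:6]>>COC(=O)[C:8]([C:10](C(F)F)=[O:3])=[C:5]=[O:6].[C-:9]#[O+:2]`.

C8 carries a methyl ester group, attached through its carbonyl carbon. C10 carries a difluoromethyl group and is joined to the ring oxygen O3. C9 bears the carbonyl oxygen O2, and C5 bears the carbonyl oxygen O6. These two carbonyl carbons stand side by side, joined by C9-C5.

As drawn, from left to right, this step is a loss of carbon monoxide from a furan-2,3-dione to an alpha-oxoketene.

What is the reactant? The reactant `COC(=O)[C:8]1=[C:10](C(F)F)[O:3][C:9](=[O:2])[C:5]1=[O:6]` is a five-membered ring of four carbons and one oxygen. Its ring atoms, in order, are C8, C10, O3, C9 and C5, and C5 is bonded back to C8. The drawing puts a double bond between C8 and C10. O3 links C10 to C9, so C9 is the carbonyl carbon of a cyclic ester, while C5 is a ketone carbon.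

What stands on the right of the arrow? One product, `COC(=O)[C:8](=[C:5]=[O:6])[C:10](=[O:3])C(F)F`, is an open chain. In it C8 forms a ketene unit with C5 and O6, and it also carries the ester group and a difluoroacetyl group made up of C10, O3 and the difluoromethyl group. The other product, `[C-:9]#[O+:2]`, is carbon monoxide, made of C9 and O2.

Which bonds break? Two do: O3-C9 breaks, and C9-C5 breaks. These are the two ring bonds at C9, so C9 departs with O2 alone.

Which bonds change their order as drawn? O3-C10 rises to a double bond. C5-C8 rises to a double bond. C8-C10 drops to a single bond. C9-O2 rises to the triple bond of carbon monoxide. C5-O6 is drawn as a double bond on both sides of the arrow. The ester group stays on C8, and the difluoromethyl group stays on C10.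

How high is the step, how far have the two breaking bonds come at its saddle point, and where does it stand among its like?

Counted from the minimum at the reactant end of the path, the energies are electronic, at B3LYP-D3(BJ)/def2-SVP in the gas phase; how far a bond has come is measured by the share made of its change in Wiberg bond order from end to end of the path. This step's barrier is 24.5 kcal/mol and its reaction energy +12.4 kcal/mol. At the saddle point O3-C9 measures 2.10 Å (bond order 0.22) and C9-C5 measures 2.04 Å (bond order 0.39).

At the saddle point the two breaking bonds have come 66% of their way on the mean; its class, 158 steps computed alike, has a median of 69%, with eight of ten from 65% to 74%: this step lies at the lower edge of that span, within a point of its end. Halved at the median of their reaction energies, +18.8 kcal/mol, these steps show a median of 67% at the saddle points of the less uphill half and of 72% in the other half: in this class the bonds have come less far at the saddle points of the less uphill steps; this step is of the less uphill half. Its class beside two others computed alike, in the order of their median reaction energies; each gives that median and the median of how far the bonds have come at the saddle points: a 1,3-dipolar cycloaddition of a diazo compound to an alkyne, 233 steps: -44.0 kcal/mol, 27%; a [2+2] cycloaddition of a ketene with an alkene to a cyclobutanone, 53 steps: -28.4 kcal/mol, 41%; this step's class, 158 steps: +18.8 kcal/mol, 69%.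

Over the steps of this step's class the bond in O3-C9's place is the further along at the saddle point in 78 of every 100, the one in C9-C5's place in 0; in 22 the two are level or no call can be made; in this step O3-C9 is the further along. On a next step of this step's class allow for 5 points to either side of the class's median: eight of ten or more of its steps lie within that; less far the less uphill that next step is. B3LYP-D3(BJ)/def2-SVP puts this step's reaction energy too high: on the same geometries ωB97M-V/def2-TZVP gives +5.1 kcal/mol. At ωB97M-V/def2-TZVP the median reaction energy for this step's class would be about +12 kcal/mol in place of +18.8 kcal/mol.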